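`[CH2:3]=[N+:6]=[N-:4].c1coc([C:5]#[CH:1])n1>>c1coc([C:5]2=[CH:1][N:4]=[N:6][CH2:3]2)n1`

`[CH2:3]=[N+:6]=[N-:4].COC(=O)c1ccc([C:5]#[CH:1])cc1>>COC(=O)c1ccc([C:5]2=[CH:1][N:4]=[N:6][CH2:3]2)cc1`

The two reactions drawn here belong to one class: read from left to right, each is a 1,3-dipolar cycloaddition of a diazo compound to an alkyne.

The oxazol-2-yl member and the 4-(methoxycarbonyl)phenyl member share one diazo compound, diazomethane, `[CH2:3]=[N+:6]=[N-:4]`: a chain of three atoms in which the methylene carbon C3 is bound to the central nitrogen N6, which carries the formal positive charge, and N6 is bound to the terminal nitrogen N4, which carries the formal negative charge. They also share the reacting unit of the second molecule, a terminal alkyne in which the hydrogen-bearing carbon C1 is triply bonded to the substituted carbon C5. In each reaction, the two ends of the diazo chain attach to the two alkyne carbons: C3-C5 forms and N4-C1 forms. As drawn, no bond breaks. C3-N6 drops to a single bond, and C5-C1, triple in the alkyne, drops to a double bond. The one group that is changed sits on C5, an atom of the new C3-C5 bond. In the oxazol-2-yl member, `c1coc([C:5]#[CH:1])n1`, it is a five-membered ring holding oxygen and nitrogen, joined to C5 through the ring carbon between those two atoms. In the 4-(methoxycarbonyl)phenyl member, `COC(=O)c1ccc([C:5]#[CH:1])cc1`, it is a benzene ring joined to C5, with a methyl ester on the ring carbon opposite that point of attachment. The products, `c1coc([C:5]2=[CH:1][N:4]=[N:6][CH2:3]2)n1` and `COC(=O)c1ccc([C:5]2=[CH:1][N:4]=[N:6][CH2:3]2)cc1`, each contain a five-membered ring of C5, C1, N4, N6 and C3, with the changed group on C5.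

For either member a barrier is the height above the separated molecules; the geometries come from B3LYP-D3(BJ)/def2-SVP for both levels; the barriers are told in electronic energy, in the gas phase; which barrier is the lower is said only for gaps over 1.0 kcal/mol. At B3LYP-D3(BJ)/def2-SVP, the oxazol-2-yl member has a barrier of 8.0 kcal/mol and the 4-(methoxycarbonyl)phenyl member one of 14.3 kcal/mol; the gap is 6.3 kcal/mol, and the lower barrier is the oxazol-2-yl member's. At ωB97M-V/def2-TZVP the barrier is 11.1 kcal/mol for the oxazol-2-yl member and 17.1 kcal/mol for the 4-(methoxycarbonyl)phenyl member: the oxazol-2-yl member has the lower one, by 6.0 kcal/mol. Set against B3LYP-D3(BJ)/def2-SVP, ωB97M-V/def2-TZVP moves the oxazol-2-yl member's barrier by +3.1 kcal/mol and the 4-(methoxycarbonyl)phenyl member's by +2.8 kcal/mol; the 4-(methoxycarbonyl)phenyl member's barrier less the oxazol-2-yl member's makes a gap of +6.3 kcal/mol before the change and of +6.0 kcal/mol after, a move of 0.3 kcal/mol. Among 327 counted pairs that 313 reactions of the class form, the median size of a barrier's move is 3.5 kcal/mol, that of a gap's move 0.4 kcal/mol; 1.1 kcal/mol or less holds for eight of ten gaps; among the 226 pairs with a called gap at B3LYP-D3(BJ)/def2-SVP the order is the same at ωB97M-V/def2-TZVP for 209, the other way round for 4 and too close to call for 13; the count holds this pair too. When a further pair of the class is taken up, the estimate of the gap at ωB97M-V/def2-TZVP is the gap at B3LYP-D3(BJ)/def2-SVP, to within 1.1 kcal/mol in eight cases of ten; a single barrier is another matter: its median move, 3.5 kcal/mol, is at least twice the gap's, 0.4 kcal/mol; what is counted is how the change of level carries through a pair, not the error of either level. This pair's own move of the gap, 0.3 kcal/mol, lies within the 1.1 kcal/mol of eight in ten; the order of the two holds, with the oxazol-2-yl member the lower at B3LYP-D3(BJ)/def2-SVP as at ωB97M-V/def2-TZVP.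

How often such an estimate holds was counted on some computed cases of the class; for further cases it may hold less often.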